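I read the drawn structures: `COC(=O)O[C:3]1=[CH:9][CH2:2][S:8](=O)(=O)[C:1]1(C)C>>COC(=O)O[C:3]([CH:9]=[CH2:2])=[C:1](C)C.O=[S:8]=O`. The ring has five members. C1 carries two methyl groups and is bonded to S8. S8 carries two oxygens and also holds C2, a methylene carbon. C2 is bonded to C9, which bears one hydrogen. C9 is double-bonded to C3, and C3 carries the oxygen of the carbonate group. C3 is also bonded to C1, so the ring closes there.

Now I compare the two sides. C2-S8 breaks. C1-S8 breaks. S8 leaves with its two oxygens as `O=S=O`. C2-C9 rises to a double bond. C3-C1 rises to a double bond. C9-C3 drops to a single bond. The step drawn here, read from left to right, is a cheletropic loss of sulfur dioxide from a 3-sulfolene to a diene.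

Questions stand open. How high is the saddle point of this step? When I say "the barrier", which number do I mean? How far does that number move from one kind of energy to the next? And where does the step end?

I work in one convention from here: the setting, unless another is named: electronic energy, ωB97M-V/def2-TZVP//B3LYP-D3(BJ)/def2-SVP, the gas phase, with a barrier measured from the reactant at its lowest located minimum. I start with the bare electronic energy, where the step has a barrier that comes to 34.6 kcal/mol in electronic energy above the reactant at its lowest located minimum at ωB97M-V/def2-TZVP//B3LYP-D3(BJ)/def2-SVP in the gas phase.

I take the other terms one at a time. Zero-point energy is the vibrational energy that every molecule keeps even in its lowest vibrational state. With that term in place, the step has a barrier that comes to 32.5 kcal/mol in electronic energy with zero-point energy above the reactant at its lowest located minimum at ωB97M-V/def2-TZVP//B3LYP-D3(BJ)/def2-SVP in the gas phase. Enthalpy comes next, and here I have a barrier that comes to 32.8 kcal/mol in enthalpy above the reactant at its lowest located minimum at ωB97M-V/def2-TZVP//B3LYP-D3(BJ)/def2-SVP in the gas phase. I move on to harmonic free energy, which gives a barrier that comes to 32.2 kcal/mol in free energy (harmonic, 1 atm) above the reactant at its lowest located minimum at ωB97M-V/def2-TZVP//B3LYP-D3(BJ)/def2-SVP in the gas phase. With the low modes treated after Grimme, I read a barrier that comes to 32.1 kcal/mol in free energy (low modes after Grimme, 1 atm) above the reactant at its lowest located minimum at ωB97M-V/def2-TZVP//B3LYP-D3(BJ)/def2-SVP in the gas phase.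

The standard state is my last change. On the harmonic line, I now have a barrier that comes to 32.2 kcal/mol in free energy (harmonic, 1 M) above the reactant at its lowest located minimum at ωB97M-V/def2-TZVP//B3LYP-D3(BJ)/def2-SVP in the gas phase. On the Grimme line, I have a barrier that comes to 32.1 kcal/mol in free energy (low modes after Grimme, 1 M) above the reactant at its lowest located minimum at ωB97M-V/def2-TZVP//B3LYP-D3(BJ)/def2-SVP in the gas phase.

Now I turn to where the step leads. The path ends with a reaction energy of 10.9 kcal/mol in electronic energy between the minima at the two ends of the path at ωB97M-V/def2-TZVP//B3LYP-D3(BJ)/def2-SVP in the gas phase. The step carries a reaction energy of -0.6 kcal/mol in electronic energy between the minima at the two ends of the path at B3LYP-D3(BJ)/def2-SVP in the gas phase.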